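Let us start from what is drawn on the board: `C1CC1[N+:7](=[CH2:4])[O-:9].FC(F)(F)C[C:3]#[CH:1]>>FC(F)(F)C[C:3]1=[CH:1][CH2:4][N:7](C2CC2)[O:9]1`. The nitrone `[CH2:4]=[N+:7]([O-:9])C1CC1` has a cyclopropyl group attached directly to N7, and N7 stands between C4 and O9. It carries a formal plus charge and O9 a formal minus charge, and both charges are gone in the drawn product. C4 forms a new bond to C1, O9 forms a new bond to C3, C1-C3 drops from a triple to a double bond, and C4-N7 drops to a single bond. These changes close a ring of five atoms. N7 gains no new bond, and the group we vary sits right next to both reacting ends. In the second member, `[CH2:4]=[N+:7]([O-:9])c1ccccc1`, a phenyl group takes the place of the cyclopropyl group on N7. The other partner, `C#CCC(F)(F)F`, is common to both members.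

The forecaster reasoned that a phenyl group on N7 would conjugate with the nitrone and weaken its donor ability toward the alkyne. It expected N7 to pyramidalize at the transition state and the conjugation to break there, at a price for the phenyl member. A cyclopropyl group would have no such conjugation to lose, and it should raise the frontier orbital of the nitrone. The forecaster concluded that the cyclopropyl member would have the lower barrier; it also guessed at the size of the gap.

Unless something else is named, an energy here is an electronic energy at ωB97M-V/def2-TZVP on geometries from B3LYP-D3(BJ)/def2-SVP in the gas phase and a barrier is counted from the separated molecules. Now the direction of the effect: the blind forecast that the cyclopropyl member would have the lower barrier does not hold: the barrier in electronic energy above the separated molecules at ωB97M-V/def2-TZVP//B3LYP-D3(BJ)/def2-SVP in the gas phase for the cyclopropyl member, 11.4 kcal/mol, is higher than that for the phenyl member, 8.0 kcal/mol. Setting the two members side by side, the barrier in electronic energy above the separated molecules at ωB97M-V/def2-TZVP//B3LYP-D3(BJ)/def2-SVP in the gas phase of the cyclopropyl member lies 3.4 kcal/mol above that of the phenyl member. The blind forecast of 2.5 kcal/mol for the gap by which the cyclopropyl member would lie below the other, both barriers taken in electronic energy above the separated molecules at ωB97M-V/def2-TZVP//B3LYP-D3(BJ)/def2-SVP in the gas phase, came out 5.9 kcal/mol too large.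

Now we turn to the two saddle points. Bond orders are Wiberg bond orders in the IAO basis and charges are IAO charges, at B3LYP-D3(BJ)/def2-SVP. The varied group stands on N7, and C4 and O9 are its neighbours. The bonds to ask about are C4-C1 and O9-C3, and then the charges on their four atoms. The two members are about the same in the share of its change in bond order that C4-C1 has made, the share of its change in bond order that O9-C3 has made, the charge on C4, the charge on O9, the charge on C1 and the charge on C3, all at the transition state. Along the path, the transition state is early in both members.

At the end of the step stand the product rings, `FC(F)(F)CC1=CCN(C2CC2)O1` and `FC(F)(F)CC1=CCN(c2ccccc2)O1`. The reaction energy in electronic energy between the separate, relaxed molecules of the two sides at ωB97M-V/def2-TZVP//B3LYP-D3(BJ)/def2-SVP in the gas phase for the cyclopropyl member, -53.4 kcal/mol, is higher than that for the phenyl member, -55.8 kcal/mol. Last, we read the same two barriers with the method that built the geometries. The barrier in electronic energy above the separated molecules at B3LYP-D3(BJ)/def2-SVP in the gas phase for the phenyl member, 3.1 kcal/mol, is lower than that for the cyclopropyl member, 6.7 kcal/mol.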